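`FC(F)(F)[C:6]#[N+:7][O-:9].CC[C:2](C(=O)OC)=[CH2:1]`

Look at the ring of five atoms in which the bonds change: C6, N7 and O9 come from one molecule, C1 and C2 from the other. Here is the reaction as drawn: `FC(F)(F)[C:6]#[N+:7][O-:9].CC[C:2](C(=O)OC)=[CH2:1]>>CC[C@:2]1(C(=O)OC)[C:6](C(F)(F)F)=[N:7][O:9][CH2:1]1`. On the left, C6 carries the trifluoromethyl group and is triply bonded to N7, which bears a formal positive charge, while O9 bears a formal negative charge. In the other molecule, C2 carries an ethyl group and the ester group, and C1 is the methylene end of the double bond. Two bonds form, C6-C2 and O9-C1. C2-C1 drops to a single bond. On the right you see a neutral ring, with C6 doubly bonded to N7 and with O9 joined to both N7 and C1.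

As drawn, from left to right, this step is a 1,3-dipolar cycloaddition of a nitrile oxide to an alkene.

So how high is the climb to the saddle point? And when you quote "the barrier", which number do you mean? Let us fix our reference. The level is ωB97M-V/def2-TZVP//B3LYP-D3(BJ)/def2-SVP in the gas phase and the energies are given in electronic energy, unless something else is named; a barrier is counted from the separated molecules.

Start with the bare electronic energy: the calculation gives a barrier of 11.3 kcal/mol in electronic energy above the separated molecules at ωB97M-V/def2-TZVP//B3LYP-D3(BJ)/def2-SVP in the gas phase. Bring in the zero-point energy and you reach a barrier of 12.1 kcal/mol in electronic energy with zero-point energy above the separated molecules at ωB97M-V/def2-TZVP//B3LYP-D3(BJ)/def2-SVP in the gas phase. What about enthalpy? That step takes you to a barrier of 11.6 kcal/mol in enthalpy above the separated molecules at ωB97M-V/def2-TZVP//B3LYP-D3(BJ)/def2-SVP in the gas phase.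

What is a free energy of activation? It is the quantity that sets the rate constant in transition-state theory: the thermal cost of going from the starting molecules to the saddle point at a chosen temperature and standard state. The harmonic treatment yields a barrier of 26.3 kcal/mol in free energy (harmonic, 1 atm) above the separated molecules at ωB97M-V/def2-TZVP//B3LYP-D3(BJ)/def2-SVP in the gas phase. Treat the low modes differently and you find a barrier of 26.4 kcal/mol in free energy (low modes after Grimme, 1 atm) above the separated molecules at ωB97M-V/def2-TZVP//B3LYP-D3(BJ)/def2-SVP in the gas phase. Now change the standard state. The harmonic figure becomes a barrier of 24.4 kcal/mol in free energy (harmonic, 1 M) above the separated molecules at ωB97M-V/def2-TZVP//B3LYP-D3(BJ)/def2-SVP in the gas phase. The low-mode figure becomes a barrier of 24.6 kcal/mol in free energy (low modes after Grimme, 1 M) above the separated molecules at ωB97M-V/def2-TZVP//B3LYP-D3(BJ)/def2-SVP in the gas phase.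

You can take the same walk with the method that produced the geometries. Going from electronic energy to electronic energy with zero-point energy at B3LYP-D3(BJ)/def2-SVP in the gas phase moves the barrier, counted from the separated molecules, by 0.8 kcal/mol, which counts as about the same. Next, going from electronic energy to enthalpy at B3LYP-D3(BJ)/def2-SVP in the gas phase moves the barrier, counted from the separated molecules, by 0.3 kcal/mol, which counts as about the same. For the free energy, going from electronic energy to free energy (harmonic, 1 atm) at B3LYP-D3(BJ)/def2-SVP in the gas phase raises the barrier, counted from the separated molecules, by 15.0 kcal/mol. With the other two choices combined, going from electronic energy to free energy (low modes after Grimme, 1 M) at B3LYP-D3(BJ)/def2-SVP in the gas phase raises the barrier, counted from the separated molecules, by 13.3 kcal/mol.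

Now keep the structures and change the method. Keeping the structures of the saddle point and of the minima on both sides as B3LYP-D3(BJ)/def2-SVP gave them, the barrier in electronic energy above the separated molecules in the gas phase is 5.8 kcal/mol at B3LYP-D3(BJ)/def2-SVP, 12.9 kcal/mol at B3LYP/6-31G(d), 6.6 kcal/mol at PBE0-D3(BJ)/def2-SVP and 11.3 kcal/mol at ωB97M-V/def2-TZVP. Compare each with the method behind the geometries. For the first, going from B3LYP-D3(BJ)/def2-SVP to B3LYP/6-31G(d)//B3LYP-D3(BJ)/def2-SVP, in electronic energy in the gas phase, raises the barrier, counted from the separated molecules, by 7.1 kcal/mol. For the second, going from B3LYP-D3(BJ)/def2-SVP to PBE0-D3(BJ)/def2-SVP//B3LYP-D3(BJ)/def2-SVP, in electronic energy in the gas phase, moves the barrier, counted from the separated molecules, by 0.8 kcal/mol, which counts as about the same.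

And what does a continuum around the molecules do to the barrier? Take one solvent first. Going from the gas phase to a conductor-like polarizable continuum model of acetonitrile at B3LYP-D3(BJ)/def2-SVP, in electronic energy, raises the barrier, counted from the separated molecules, by 1.1 kcal/mol. With a second model, going from the gas phase to the SMD (solvation model based on density) continuum model of acetonitrile at B3LYP-D3(BJ)/def2-SVP, in electronic energy, moves the barrier, counted from the separated molecules, by 0.7 kcal/mol, which counts as about the same. Then take another solvent. Going from the gas phase to a conductor-like polarizable continuum model of toluene at B3LYP-D3(BJ)/def2-SVP, in electronic energy, moves the barrier, counted from the separated molecules, by 0.6 kcal/mol, which counts as about the same. With its second model, going from the gas phase to the SMD (solvation model based on density) continuum model of toluene at B3LYP-D3(BJ)/def2-SVP, in electronic energy, moves the barrier, counted from the separated molecules, by 1.0 kcal/mol, which counts as about the same.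

Where does the step lead? The step shows a -39.1 kcal/mol reaction energy in electronic energy between the minima at the two ends of the path at B3LYP-D3(BJ)/def2-SVP in the gas phase. The path ends with a -47.9 kcal/mol reaction energy in electronic energy between the minima at the two ends of the path at ωB97M-V/def2-TZVP//B3LYP-D3(BJ)/def2-SVP in the gas phase.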